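`C=C/[CH:1]=[N+:8](\C)[CH2-:3].CS[C:4]#[C:2]C`

As drawn, the two reactions differ at one position. C1 carries a vinyl group in one member and an acetyl group in the other. Around it everything stays in place: N8 bears a methyl group, C3 is a methylene end on N8, and on the alkyne C2 bears a methyl group while C4 bears the methylthio group. The vinyl member is `C=C/[CH:1]=[N+:8](\C)[CH2-:3].CS[C:4]#[C:2]C>>C=C[C@H:1]1[N:8](C)[CH2:3][C:2](C)=[C:4]1SC`. The acetyl member starts from `C/[N+:8]([CH2-:3])=[CH:1]\[C:9](C)=O` and the same alkyne, `C[C:2]#[C:4]SC`. In both, C1-C4 forms and C3-C2 closes the ring in the same step, so the group that varies sits directly on an atom that gains a bond.

From the structures the forecaster reasoned that an acetyl group on C1 would draw anionic character onto its carbonyl oxygen. It reasoned that this would pull the occupied frontier level down and weaken the ylide as a nucleophile. A vinyl group was expected to hold the density less well, and the ylide carrying it should keep that level higher. The forecaster thought that the acetyl ylide would also have more stabilization to surrender on the way to the ring. The forecaster concluded that the vinyl member would have the lower barrier, and it guessed a size for the gap between the two.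

Unless the sentence names something else, read every energy as electronic energy at ωB97M-V/def2-TZVP on geometries from B3LYP-D3(BJ)/def2-SVP in the gas phase and every barrier as measured from the separated molecules. The blind forecast that the vinyl member would have the lower barrier holds: the barrier in electronic energy above the separated molecules at ωB97M-V/def2-TZVP//B3LYP-D3(BJ)/def2-SVP in the gas phase for the vinyl member, -0.4 kcal/mol, is lower than that for the acetyl member, 6.2 kcal/mol. On the size of the gap, the blind forecast of 2.0 kcal/mol for the gap by which the vinyl member would lie below the other, both barriers taken in electronic energy above the separated molecules at ωB97M-V/def2-TZVP//B3LYP-D3(BJ)/def2-SVP in the gas phase, came out 4.6 kcal/mol too small. Set side by side, the barrier in electronic energy above the separated molecules at ωB97M-V/def2-TZVP//B3LYP-D3(BJ)/def2-SVP in the gas phase of the acetyl member lies 6.6 kcal/mol above that of the vinyl member.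

The group stands on C1. The bond to ask about is then C1-C4. By bond order is meant the Wiberg bond order in the IAO basis, at B3LYP-D3(BJ)/def2-SVP. The saddle point of the vinyl member shows C1-C4 at 2.69 Å and C3-C2 at 2.36 Å at the transition state of the vinyl member, and that of the acetyl member shows C1-C4 at 2.67 Å and C3-C2 at 2.27 Å at the transition state of the acetyl member. The two members are about the same in the C1-C4 distance and the share of its change in bond order that C1-C4 has made, all at the transition state. At the methylene end, C3-C2 at the transition state of the vinyl member, 2.36 Å, is longer than that bond at the transition state of the acetyl member, 2.27 Å. In bond order, the share of its change in bond order that C3-C2 has made at the transition state of the acetyl member, 28%, is larger than that at the transition state of the vinyl member, 22%. For the position on the path, the transition state is early in both members.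

Both paths end in the ring, and the reaction energy in electronic energy between the separate, relaxed molecules of the two sides at ωB97M-V/def2-TZVP//B3LYP-D3(BJ)/def2-SVP in the gas phase for the acetyl member, -76.5 kcal/mol, is higher than that for the vinyl member, -83.8 kcal/mol. A second pair of barriers stands beside the first: the barrier in electronic energy above the separated molecules at B3LYP-D3(BJ)/def2-SVP in the gas phase for the vinyl member, -2.7 kcal/mol, is lower than that for the acetyl member, 1.4 kcal/mol.

Does the C3-C2 distance at the transition state go along with the barrier here?

In this pair the lower barrier in electronic energy above the separated molecules at ωB97M-V/def2-TZVP//B3LYP-D3(BJ)/def2-SVP in the gas phase goes with the longer C3-C2 distance at the transition state.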